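Question: for the step `CC(=O)[C:3](C)=[N+:2]=[N-:4].C[C:9](C1CC1)=[S:7]>>CC(=O)[C@:3]1(C)[N:2]=[N:4][C@:9](C)(C2CC2)[S:7]1`, in which partner A is `CC(=O)[C:3](C)=[N+:2]=[N-:4]`, which bears N2, C3 and N4, and partner B is `C[C:9](=[S:7])C1CC1`, which bears S7 and C9, which bonds change, how far have they come at the transition state, and how high is the barrier?

The answer opens with the frontier orbitals: the calculation places the HOMO of partner A at -6.4 eV at B3LYP-D3(BJ)/def2-SVP and the LUMO of partner A at -1.7 eV at B3LYP-D3(BJ)/def2-SVP. Partner B has the HOMO of partner B at -5.8 eV at B3LYP-D3(BJ)/def2-SVP and the LUMO of partner B at -1.8 eV at B3LYP-D3(BJ)/def2-SVP. Which pairing of an occupied orbital with an empty one lies closer? The gap from the HOMO of partner B to the LUMO of partner A at B3LYP-D3(BJ)/def2-SVP, 4.1 eV, is smaller than the gap from the HOMO of partner A to the LUMO of partner B at B3LYP-D3(BJ)/def2-SVP, 4.6 eV.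

As drawn, from left to right, this step is a 1,3-dipolar cycloaddition of a diazo compound to a thiocarbonyl group.

Which groups sit on the reacting carbons? In the drawing, C3 carries a methyl group and an acetyl group, and C9 carries a methyl group and a cyclopropyl ring. Which bonds have to change? Two bonds form, C3-S7 and N4-C9, and a five-membered ring closes through C3, N2, N4, C9 and S7. C3-N2 drops to a single bond, and S7-C9 drops to a single bond.

Does the path pass through one saddle point or through an intermediate, and where does the saddle point lie? The path runs in one stage, and the saddle point is early. How long are the new bonds there? The optimised structure has C3-S7 at 2.44 Å and N4-C9 at 2.08 Å at the transition state. The finished ring has C3-S7 at 1.86 Å at the product end of the path and N4-C9 at 1.48 Å.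

How far has each bond come? Bond orders are Wiberg bond orders in the IAO basis and charges are IAO charges, at B3LYP-D3(BJ)/def2-SVP. The forming bonds show a bond order of 0.34 for C3-S7 at the transition state and a bond order of 0.39 for N4-C9. C3-S7 stands at 36% of its change in bond order, and N4-C9 stands at 40% of its change in bond order. The two forming bonds have made 38% of their change in bond order on average, with a synchronicity of 0.95 at the transition state. Among the bonds already present, the saddle point has a bond order of 1.26 for C3-N2 at the transition state, a bond order of 1.41 for S7-C9 and a bond order of 2.24 for N2-N4.

Which partner gives electrons? Partner A has given up 0.12 e of charge at the transition state, and partner B has taken up 0.12 e of charge at the transition state. On the side of C3, the path opens with C3 with a charge of -0.11 e at the reactant end of the path and reaches C3 with a charge of 0.01 e at the transition state.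

Unless the sentence names something else, read every energy as free energy (harmonic, 1 atm) at ωB97M-V/def2-TZVP on geometries from B3LYP-D3(BJ)/def2-SVP in the gas phase and every barrier as measured from the complex of the two partners. What does it cost to bend each partner into shape? The electronic distortion energy of partner B at B3LYP-D3(BJ)/def2-SVP in the gas phase, 7.9 kcal/mol, is smaller than that of partner A, 22.0 kcal/mol. What do the distortion and the interaction of the partners come to? The 22.0 kcal/mol of electronic energy to distort partner A, the 7.9 kcal/mol of electronic energy to distort partner B and the electronic interaction energy of -23.8 kcal/mol between them add up to the barrier of 6.1 kcal/mol in electronic energy above the separated molecules at B3LYP-D3(BJ)/def2-SVP in the gas phase.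

How high is the barrier to the ring? The calculation gives a barrier that comes to 18.7 kcal/mol in free energy (harmonic, 1 atm) above the complex of the two partners at ωB97M-V/def2-TZVP//B3LYP-D3(BJ)/def2-SVP in the gas phase. Where does the step end? The step closes with a -12.0 kcal/mol reaction energy in free energy (harmonic, 1 atm) between the minima at the two ends of the path at ωB97M-V/def2-TZVP//B3LYP-D3(BJ)/def2-SVP in the gas phase.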